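What could the forecaster see? The structures, and the bonds that change. What could it not see? Any number from the calculation. I take the same seat and read the drawing myself.

Here is the step: `c1c2c(S(=O)(CN2C(=O)c2cc([c:4]([O-:7])c(Cl)c2)C#N)=O)ccc1.c1(ccc(cc1)[CH2:1][Br:2])F>>c1(C#N)[c:4]([O:7][CH2:1]c2ccc(F)cc2)c(Cl)cc(c1)C(=O)N1c2ccccc2S(=O)(C1)=O.[Br-:2]`. In kind, the step is an SN2 attack on an alkyl halide by an aryloxide.

I go through the atoms. On the substrate, O7 sits on ring carbon C4 and bears the negative charge. The two ring carbons next to C4 carry a cyano group and a chlorine. Para to C4 stands an amide carbonyl. On the other molecule, C1 is a methylene carbon bonded to Br2 and to a ring with a para fluorine. Two bonds are drawn to change: O7-C1 forms and C1-Br2 breaks.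

Now the forecaster's reasoning. The forecaster reasoned that the charge on O7 was spread into the ring and over its substituents. It judged the oxygen weakly basic. It expected a poor nucleophile for an anion. The forecaster judged the benzylic bromide a good electrophile. It reasoned that the ring would stabilise the transition state through overlap with C1. The forecaster expected the anion and the neutral bromide to bind strongly to each other. It reasoned that the saddle point would lie below the separated partners in electronic energy. It argued that bringing two molecules together would cost free energy. The forecaster inferred its barrier from those two terms. For the geometry, the forecaster pictured a fairly central transition state. It guessed one length for each of the two bonds.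

I turn to the calculation. The neural network potential OrbMol v2 gave the energies and geometries. From here on, barriers start from the separated molecules, as gas-phase free energy (low modes after Grimme, 298 K, 1 atm), where nothing else is named.

I ask how high the climb is. The calculation returns a barrier that comes to 21.7 kcal/mol. The blind forecast of 10.0 kcal/mol for the barrier came out 11.7 kcal/mol too low. The path started from one initial conformer.

Next I compare the two sides of the equation. This step has a reaction energy of 21.4 kcal/mol between the isolated, relaxed molecules of the two sides.

Now the geometry, and I fix my terms for it. GFN2-xTB provided charges and Wiberg bond orders. The optimised structure shows an O7-C1 bond order of 0.41 at the transition state, a C1-Br2 bond order of 0.36 and a C4-O7 bond order of 1.33.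

I check the charge on each molecule. The substrate has given up charge at the saddle point, and the fluorobenzyl bromide has taken up charge at the transition state.

What about the three atoms in the reacting line? I read an angle O7-C1-Br2 of 166° at the saddle point.

Now O7-C1, the bond that forms. The calculation shows O7-C1 at 1.90 Å in the transition state. The forecast of 2.03 Å for O7-C1 ended up 0.13 Å too long. For the product I read an O7-C1 distance of 1.46 Å at the path's product end.

I turn to C1-Br2, the bond that breaks. For the bromide I read a C1-Br2 distance of 1.97 Å in the path's first minimum. Next comes a C1-Br2 distance of 2.65 Å in the transition state. The forecast of 2.38 Å for C1-Br2 proved 0.27 Å too short. The potential was built to copy ωB97M-V in def2-TZVPD.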